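In `COC(=O)[N:6]=[N+:3]=[N-:8].CC(=O)OCC[C:5]#[CH:9]>>COC(=O)[n:6]1[n:3][n:8][c:5](CCOC(C)=O)[cH:9]1`, the bonds to be made are N6-C9 and N8-C5, and no bond is lost outright: N3 stays bonded to N8, and C9 stays bonded to C5. As drawn, from left to right, this step is a 1,3-dipolar cycloaddition of an azide to an alkyne. Partner A is `COC(=O)[N:6]=[N+:3]=[N-:8]`, which bears N3, N6 and N8, and partner B is `[CH:9]#[C:5]CCOC(C)=O`, which bears C5 and C9. N6 carries the methoxycarbonyl group, N8 is the terminal nitrogen and N3 stands between them. C9 is the terminal alkyne carbon with its hydrogen, and C5 carries the two-carbon chain that ends in the acetoxy group. Each new bond joins one nitrogen of partner A to one carbon of partner B: N6 goes to C9, and N8 goes to C5. The product is a five-membered ring of three nitrogens and two carbons.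

Several questions stand open. How long are the two forming bonds at the saddle point, and is one of them further on than the other? Which partner gives up electrons? What does it cost to bend each partner into shape? How high is the barrier, and where does the step end?

The path has a single stage. The optimised saddle point has lengths of 2.21 Å for N6-C9 and 2.18 Å for N8-C5 at the transition state. The finished ring has N6-C9 at 1.37 Å at the product end of the path and N8-C5 at 1.38 Å. For the electronic structure, by bond order is meant the Wiberg bond order in the IAO basis, by charge the IAO charge, at B3LYP-D3(BJ)/def2-SVP. The saddle point carries an N6-C9 bond order of 0.26 at the transition state and an N8-C5 bond order of 0.29. The two bonds that remain between their atoms show an N3-N8 bond order of 2.17 and a C9-C5 bond order of 2.54. In the calculation, N6-C9 stands at 22% of its change in bond order, and N8-C5 stands at 23% of its change in bond order. N8-C5 and N6-C9 are about equally far along at the transition state, and the saddle point is early.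

The electrons move between the partners: partner A has taken up 0.08 e of charge at the transition state, and partner B has given up 0.08 e of charge at the transition state.

The remaining questions concern energies. Here, what follows is free energy (harmonic, 1 atm) at M06-2X/def2-TZVP on geometries from B3LYP-D3(BJ)/def2-SVP in the gas phase, with each barrier counted from the complex of the two partners, wherever nothing else is named. On the cost of bending, the electronic distortion energy of partner A at B3LYP-D3(BJ)/def2-SVP in the gas phase, 21.2 kcal/mol, is larger than that of partner B, 6.8 kcal/mol. Set against the attraction of the partners, the 21.2 kcal/mol of electronic energy to distort partner A, the 6.8 kcal/mol of electronic energy to distort partner B and the electronic interaction energy of -13.5 kcal/mol between them add up to the barrier of 14.5 kcal/mol in electronic energy above the separated molecules at B3LYP-D3(BJ)/def2-SVP in the gas phase. The step itself has a barrier that comes to 28.0 kcal/mol above the complex of the two partners, in free energy (harmonic, 1 atm) at M06-2X/def2-TZVP//B3LYP-D3(BJ)/def2-SVP in the gas phase. It ends with a -53.7 kcal/mol reaction energy between the minima at the two ends of the path, in free energy (harmonic, 1 atm) at M06-2X/def2-TZVP//B3LYP-D3(BJ)/def2-SVP in the gas phase.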